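What has to happen to the bonds in `COc1ccc(-[n:2]2[n:9][cH:5][n:6][n:1]2)cc1>>COc1ccc([N-:2][N+:9]#[CH:5])cc1.[N:6]#[N:1]`?

As drawn, from left to right, this step is a loss of dinitrogen from a 2-substituted tetrazole to a nitrile imine.

Two bonds have to break, C5-N6 and N2-N1, and the drawing marks none that forms. Both lie in the tetrazole `COc1ccc(-[n:2]2[n:9][cH:5][n:6][n:1]2)cc1`, a five-membered ring of four nitrogens and one carbon, which runs N2, N9, C5, N6, N1 and back to N2. N2 carries the aryl substituent, a benzene ring with a methoxy group para to the attachment point. C5 carries one hydrogen. Cutting the two bonds divides the ring into two parts. N6 and N1 are neighbours, and they leave as `[N:6]#[N:1]`, in which N1-N6 is drawn as a triple bond. The other part, `[CH:5]#[N+:9][N-:2]c1ccc(OC)cc1`, is the open chain of N2, N9 and C5, in which C5-N9 is drawn as a triple bond. In that chain N9 bears a formal positive charge. N2, bonded to N9 and the aryl carbon, bears a formal negative charge.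

Nothing was optimised in a solvent model: the gas-phase geometries are kept, and the energy in such a model is computed on them as they are; every barrier is taken from the reactant at its lowest located minimum; one level serves throughout, B3LYP-D3(BJ)/def2-SVP, and the energies are electronic. For this step the calculation gives a barrier of 41.2 kcal/mol in the gas phase and of 42.3 kcal/mol in a conductor-like polarizable continuum model of toluene, a shift of +1.1 kcal/mol with the change of medium. With 274 steps of this class counted, eight of ten shifts lie from +0.6 kcal/mol to +2.0 kcal/mol, around a median of +1.7 kcal/mol; this step belongs to those counted and lies within that span. When a further step of the class is taken up, add 1.7 kcal/mol to the value in the gas phase, and the result estimates that step's barrier in the conductor-like model of toluene; the margin that goes with the estimate is 1.1 kcal/mol, the span's greatest distance from the median; the margin is on the shift alone, not on how true the continuum model is; at 1.1 kcal/mol the margin is over half of the median's 1.7 kcal/mol: the rule says which way the barrier shifts rather than how far. Worked through for this step, 41.2 kcal/mol plus 1.7 kcal/mol equals 42.9 kcal/mol, beside 42.3 kcal/mol computed in the conductor-like model of toluene; the gap, 0.6 kcal/mol, lies inside the margin; the barrier in the gas phase, left as it is, lies 1.1 kcal/mol from the value computed in the conductor-like model of toluene.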